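Let us take the bonds that have to be made and broken straight off the board, `C1CC1[N+:2](=[CH2:5])[O-:9].C[C:6]#[C:4]c1ccccn1>>C[C:6]1=[C:4](c2ccccn2)[CH2:5][N:2](C2CC2)[O:9]1`. C5-C4 forms and O9-C6 forms, so the two molecules close into a ring of five members: C4, C5, N2, O9 and C6. On this drawing no pair of atoms comes apart. C5-N2 drops to a single bond, and C4-C6 drops to a double bond.

Look at what carries what. N2 bears the cyclopropyl group and the positive charge, O9 bears the negative charge, and C5 is the methylene end of the dipole. On the other molecule, C6 bears the methyl group and C4 bears the pyridine ring, attached at the carbon next to the ring nitrogen. The step drawn here, read from left to right, is a 1,3-dipolar cycloaddition of a nitrone to an alkyne.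

At the saddle point the reacting atoms form a ring of five atoms. The saddle point and the minima on both sides are optimised at B3LYP-D3(BJ)/def2-SVP, and every other level on our board is a single point on those structures. So we have three things to ask. How high is the barrier at the geometry's own level? What does each of the other levels give for this one saddle point? And how large is each shift against the geometry's own level?

We fix our convention now: the level is B3LYP-D3(BJ)/def2-SVP in the gas phase, the energies are given in electronic energy and a barrier is counted from the separated molecules, unless something else is named. For the geometry's own level, the calculation gives a barrier of 7.9 kcal/mol at B3LYP-D3(BJ)/def2-SVP in the gas phase, in electronic energy, above the separated molecules. The level that differs in its basis set alone gives a barrier of 12.5 kcal/mol at B3LYP-D3(BJ)/def2-TZVP//B3LYP-D3(BJ)/def2-SVP in the gas phase, in electronic energy, above the separated molecules. Two further levels keep the basis set of the geometry's own level and differ in the functional. The first of these two gives a barrier of 6.8 kcal/mol at PBE0-D3(BJ)/def2-SVP//B3LYP-D3(BJ)/def2-SVP in the gas phase, in electronic energy, above the separated molecules. The second gives a barrier of 10.3 kcal/mol at ωB97X-D/def2-SVP//B3LYP-D3(BJ)/def2-SVP in the gas phase, in electronic energy, above the separated molecules. The remaining level differs in both, and there we write down a barrier of 12.7 kcal/mol at M06-2X/6-311+G(d,p)//B3LYP-D3(BJ)/def2-SVP in the gas phase, in electronic energy, above the separated molecules.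

Now the far end of the step, the ring `CC1=C(c2ccccn2)CN(C2CC2)O1` set against the two separate molecules. We start from the geometry's own level, with a reaction energy of -55.1 kcal/mol at B3LYP-D3(BJ)/def2-SVP in the gas phase, in electronic energy, between the separate, relaxed molecules of the two sides. Beside it we put a reaction energy of -47.5 kcal/mol at B3LYP-D3(BJ)/def2-TZVP//B3LYP-D3(BJ)/def2-SVP in the gas phase, in electronic energy, between the separate, relaxed molecules of the two sides. The next line on the board has a reaction energy of -62.6 kcal/mol at PBE0-D3(BJ)/def2-SVP//B3LYP-D3(BJ)/def2-SVP in the gas phase, in electronic energy, between the separate, relaxed molecules of the two sides. Under that stands a reaction energy of -60.3 kcal/mol at ωB97X-D/def2-SVP//B3LYP-D3(BJ)/def2-SVP in the gas phase, in electronic energy, between the separate, relaxed molecules of the two sides. The remaining line has a reaction energy of -53.4 kcal/mol at M06-2X/6-311+G(d,p)//B3LYP-D3(BJ)/def2-SVP in the gas phase, in electronic energy, between the separate, relaxed molecules of the two sides.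

Let us go back to the barriers and set each one against the geometry's own level, in the same order. From B3LYP-D3(BJ)/def2-SVP to B3LYP-D3(BJ)/def2-TZVP//B3LYP-D3(BJ)/def2-SVP the barrier, counted from the separated molecules, rises by 4.6 kcal/mol; both barriers are in electronic energy in the gas phase. For the first of the two levels that differ in the functional, from B3LYP-D3(BJ)/def2-SVP to PBE0-D3(BJ)/def2-SVP//B3LYP-D3(BJ)/def2-SVP the barrier, counted from the separated molecules, falls by 1.1 kcal/mol; both barriers are in electronic energy in the gas phase. For the second, from B3LYP-D3(BJ)/def2-SVP to ωB97X-D/def2-SVP//B3LYP-D3(BJ)/def2-SVP the barrier, counted from the separated molecules, rises by 2.4 kcal/mol; both barriers are in electronic energy in the gas phase. For the level that differs in both, from B3LYP-D3(BJ)/def2-SVP to M06-2X/6-311+G(d,p)//B3LYP-D3(BJ)/def2-SVP the barrier, counted from the separated molecules, rises by 4.8 kcal/mol; both barriers are in electronic energy in the gas phase.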